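`C[C:8]([O:5][C@@H:4](c1cccc(C#N)c1)[CH:6]=[CH2:2])=[CH2:9]`

Six atoms make the ring I follow, C9, C8, O5, C4, C6 and C2, in this reaction: `C[C:8]([O:5][C@@H:4](c1cccc(C#N)c1)[CH:6]=[CH2:2])=[CH2:9]>>C[C:8](=[O:5])[CH2:9][CH2:2]/[CH:6]=[CH:4]/c1cccc(C#N)c1`. I trace it atom by atom. C9 is double-bonded to C8, C8 is joined to O5, O5 to C4, C4 to C6, and C6 is double-bonded to C2. The ends of the chain are C9 and C2. C9-C2 forms. O5-C4 breaks. C8-O5 rises to a double bond. C4-C6 rises to a double bond. C9-C8 drops to a single bond. C6-C2 drops to a single bond. The step drawn here, read from left to right, is a Claisen-type [3,3]-sigmatropic rearrangement of an allyl vinyl or allyl aryl ether, sulfide or amine. In the optimised transition state, the ring is a chair.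

Now my questions. How high is the barrier? What number do I get for each kind of energy? From which point do I count?

I fix the convention: barriers are counted from the reactant at its lowest located minimum; unless something else is named they are given in electronic energy, in the gas phase, at ωB97M-V/def2-TZVP//B3LYP-D3(BJ)/def2-SVP. I begin with the bare electronic energy, and the step faces a barrier in electronic energy above the reactant at its lowest located minimum at ωB97M-V/def2-TZVP//B3LYP-D3(BJ)/def2-SVP in the gas phase that comes to 29.7 kcal/mol.

Next I take in zero-point energy. I write down a barrier in electronic energy with zero-point energy above the reactant at its lowest located minimum at ωB97M-V/def2-TZVP//B3LYP-D3(BJ)/def2-SVP in the gas phase that comes to 28.4 kcal/mol. Going from electronic energy to electronic energy with zero-point energy at B3LYP-D3(BJ)/def2-SVP in the gas phase lowers the barrier, counted from the reactant at its lowest located minimum, by 1.3 kcal/mol.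

Enthalpy is my next kind. I now have a barrier in enthalpy above the reactant at its lowest located minimum at ωB97M-V/def2-TZVP//B3LYP-D3(BJ)/def2-SVP in the gas phase that comes to 28.1 kcal/mol. Going from electronic energy to enthalpy at B3LYP-D3(BJ)/def2-SVP in the gas phase lowers the barrier, counted from the reactant at its lowest located minimum, by 1.6 kcal/mol.

Then I turn to free energy with every mode harmonic. The step has a barrier in free energy (harmonic, 1 atm) above the reactant at its lowest located minimum at ωB97M-V/def2-TZVP//B3LYP-D3(BJ)/def2-SVP in the gas phase that comes to 29.1 kcal/mol. Going from electronic energy to free energy (harmonic, 1 atm) at B3LYP-D3(BJ)/def2-SVP in the gas phase moves the barrier, counted from the reactant at its lowest located minimum, by 0.6 kcal/mol, which counts as about the same.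

The low modes are next. Under the treatment after Grimme, each vibration's entropy lies between that of a harmonic oscillator and that of a free rotor, the softer vibrations lying closer to the rotor, while zero-point energy and enthalpy stay harmonic. With that treatment I note a barrier in free energy (low modes after Grimme, 1 atm) above the reactant at its lowest located minimum at ωB97M-V/def2-TZVP//B3LYP-D3(BJ)/def2-SVP in the gas phase that comes to 28.7 kcal/mol.

I change the standard state next. The harmonic treatment there gives a barrier in free energy (harmonic, 1 M) above the reactant at its lowest located minimum at ωB97M-V/def2-TZVP//B3LYP-D3(BJ)/def2-SVP in the gas phase that comes to 29.1 kcal/mol. The treatment after Grimme gives a barrier in free energy (low modes after Grimme, 1 M) above the reactant at its lowest located minimum at ωB97M-V/def2-TZVP//B3LYP-D3(BJ)/def2-SVP in the gas phase that comes to 28.7 kcal/mol.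

Now the starting point. I have one molecule, so I have no partners to separate. The minimum at the reactant end of the path is a starting point of its own. From it I count a barrier in electronic energy above the minimum at the reactant end of the path at ωB97M-V/def2-TZVP//B3LYP-D3(BJ)/def2-SVP in the gas phase that comes to 26.3 kcal/mol.

Where does the step lead? The step has a reaction energy in electronic energy between the minima at the two ends of the path at ωB97M-V/def2-TZVP//B3LYP-D3(BJ)/def2-SVP in the gas phase that comes to -24.3 kcal/mol. I also note a reaction energy in electronic energy between the minima at the two ends of the path at B3LYP-D3(BJ)/def2-SVP in the gas phase that comes to -25.3 kcal/mol.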